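I start with the drawing: `CCOC(=O)[C:3]#[N+:9][O-:5].Fc1ccc([CH:8]=[O:7])cc1>>CCOC(=O)[C:3]1=[N:9][O:5][C@@H:8](c2ccc(F)cc2)[O:7]1`. C3 carries the ester group and is bonded to N9. N9 carries a formal plus charge, and O5 on it carries a formal minus charge. C8 is the aldehyde carbon. It holds one hydrogen, the double bond to O7 and a benzene ring with fluorine para to C8. Two bonds form: C3-O7 and O5-C8. O7-C8 drops to a single bond. C3-N9 is drawn triple on the left and double on the right. The product holds a five-membered ring of C3, N9, O5, C8 and O7.

The step drawn here, read from left to right, is a 1,3-dipolar cycloaddition of a nitrile oxide to a carbonyl group.

I commit to that step and turn to its saddle point. How high is it? Which kind of energy do I quote? From which zero do I count?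

I fix my convention: what follows is electronic energy at ωB97M-V/def2-TZVP on geometries from B3LYP-D3(BJ)/def2-SVP in the gas phase, with each barrier counted from the separated molecules, wherever nothing else is named. The step starts from a barrier that comes to 14.2 kcal/mol in electronic energy above the separated molecules at ωB97M-V/def2-TZVP//B3LYP-D3(BJ)/def2-SVP in the gas phase.

Zero-point energy is my next stop. Here I write down a barrier that comes to 14.7 kcal/mol in electronic energy with zero-point energy above the separated molecules at ωB97M-V/def2-TZVP//B3LYP-D3(BJ)/def2-SVP in the gas phase.

The enthalpy of activation is the enthalpy difference between the saddle point and the starting point, with zero-point and thermal terms included. For this step I note a barrier that comes to 14.3 kcal/mol in enthalpy above the separated molecules at ωB97M-V/def2-TZVP//B3LYP-D3(BJ)/def2-SVP in the gas phase.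

Next the step has a barrier that comes to 27.5 kcal/mol in free energy (harmonic, 1 atm) above the separated molecules at ωB97M-V/def2-TZVP//B3LYP-D3(BJ)/def2-SVP in the gas phase.

I turn to the low modes. Their treatment gives a barrier that comes to 28.7 kcal/mol in free energy (low modes after Grimme, 1 atm) above the separated molecules at ωB97M-V/def2-TZVP//B3LYP-D3(BJ)/def2-SVP in the gas phase.

Then the standard state. With harmonic modes I note a barrier that comes to 25.6 kcal/mol in free energy (harmonic, 1 M) above the separated molecules at ωB97M-V/def2-TZVP//B3LYP-D3(BJ)/def2-SVP in the gas phase. With the other treatment of low modes I note a barrier that comes to 26.9 kcal/mol in free energy (low modes after Grimme, 1 M) above the separated molecules at ωB97M-V/def2-TZVP//B3LYP-D3(BJ)/def2-SVP in the gas phase.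

Now the zero. The two partners also form a complex, and that minimum is a starting point of its own. Counting from it, I get a barrier that comes to 19.3 kcal/mol in electronic energy above the complex of the two partners at ωB97M-V/def2-TZVP//B3LYP-D3(BJ)/def2-SVP in the gas phase. In free energy I get a barrier that comes to 23.1 kcal/mol in free energy (harmonic, 1 atm) above the complex of the two partners at ωB97M-V/def2-TZVP//B3LYP-D3(BJ)/def2-SVP in the gas phase. The low modes give a barrier that comes to 21.4 kcal/mol in free energy (low modes after Grimme, 1 atm) above the complex of the two partners at ωB97M-V/def2-TZVP//B3LYP-D3(BJ)/def2-SVP in the gas phase.

How far apart do the two zeros lie? Counted from the complex of the two partners the barrier in electronic energy at B3LYP-D3(BJ)/def2-SVP in the gas phase is 7.1 kcal/mol higher than counted from the separated molecules. The depth of the complex is no sharp number here: in a double-zeta basis close partners borrow each other's basis functions, and that lowers both the complex and the transition state by a few kcal/mol against the separated molecules.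

Where does the step lead? I follow it down to the closed ring.

The step has a -29.3 kcal/mol reaction energy in electronic energy between the minima at the two ends of the path at ωB97M-V/def2-TZVP//B3LYP-D3(BJ)/def2-SVP in the gas phase.

It also has a -18.4 kcal/mol reaction energy in electronic energy between the minima at the two ends of the path at B3LYP-D3(BJ)/def2-SVP in the gas phase.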